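`C[Se@:4](=[O:3])[C:9](C)(C)[CH2:7]Cc1ccco1>>C[Se:4][OH:3].C[C:9](C)=[CH:7]Cc1ccco1`

`CCC(=O)C[CH2:7][C:9](C)(C)[Se@@:4](C)=[O:3]>>CCC(=O)C[CH:7]=[C:9](C)C.C[Se:4][OH:3]`

Taken from left to right as drawn, each of the two reactions is a selenoxide syn elimination.

The 2-furyl member and the propanoyl member share the same working end. On the left-hand side of each stands one molecule: a selenium atom, Se4, carrying a methyl group and the oxygen O3 by a double bond, and bound to C9, a carbon with two methyl groups of its own. Next to C9 sits C7, a chain carbon that holds H7. On the right-hand side of each stand two molecules. One holds Se4 with its methyl group and O3, which now carries the former H7. The other is an alkene made from the rest of the chain. H7-O3 forms, H7-C7 breaks and C9-Se4 breaks. C7-C9 rises to a double bond, and Se4-O3 drops to a single bond. The one group that is changed stands at the end of the chain: a 2-furyl ring in the 2-furyl member, a propanoyl group in the propanoyl member. On the left-hand side it sits on the methylene carbon attached to C7, so it stands not on an atom whose bonds change but on a neighbour of one. On the right-hand side it sits on that same methylene, in the alkene.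

The level B3LYP-D3(BJ)/def2-SVP and electronic energy are common to the four reaction energies; lower means further towards the negative; at 1.0 kcal/mol or less apart, two reaction energies are too close to call; the same structures, those optimised in the gas phase, are used in both media; either member's reaction energy is a difference between the separate, relaxed molecules of the two sides: right-hand side less left-hand side.

The 2-furyl member has a reaction energy of 3.4 kcal/mol in the gas phase, the propanoyl member one of 3.4 kcal/mol, one and the same value to the tenth: no lower member is named.

For the reaction energy in a conductor-like polarizable continuum model of acetonitrile the calculation returns 5.2 kcal/mol for the 2-furyl member and 3.3 kcal/mol for the propanoyl member: a difference of 1.9 kcal/mol, and the propanoyl member lies lower.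

On paper, the propanoyl member's reaction forwards and the 2-furyl member's backwards add up to an exchange, whose energy is the propanoyl member's reaction energy less the 2-furyl member's.

From the gas phase to the conductor-like model of acetonitrile, +1.8 kcal/mol is the shift of the 2-furyl member's reaction energy and -0.1 kcal/mol that of the propanoyl member's; with its sign, the difference is 0.0 kcal/mol before and -1.9 kcal/mol after the change, 1.9 kcal/mol apart.

Within the class (67 counted pairs from 71 reactions), a pair's difference changes by a median of 1.1 kcal/mol, against 1.1 kcal/mol for a reaction energy alone, both as sizes; in eight pairs out of ten the change is 1.7 kcal/mol or less; a lower member is named in the gas phase in 49 pairs; in the conductor-like model of acetonitrile that member stays lower in 40, gives way in none, and the call is too close in 9; this pair is one of the pairs counted for the class.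

Given a further pair from this class, take the difference as it stands in the gas phase and use that value in the conductor-like model of acetonitrile: eight pairs out of ten stay within 1.7 kcal/mol; the ranking is kept in 40 of 49 ranked pairs; here the difference is no steadier than a single reaction energy, whose median shift is 1.1 kcal/mol against 1.1 kcal/mol; the accuracy of the continuum model is not what these counts test.

In this pair the difference changes by 1.9 kcal/mol, outside the rule's 1.7 kcal/mol; in the gas phase no lower member can be named, while in the conductor-like model of acetonitrile the propanoyl member lies lower.

How often such an estimate holds was counted on some computed cases of the class; for further cases it may hold less often.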